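The groups on the reacting atoms are the place to start in `C[Si](C)(C)[N:6]=[N+:8]=[N-:4].CC(=O)O[CH:1]=[CH2:7]>>CC(=O)O[C@@H:1]1[N:6]([Si](C)(C)C)[N:8]=[N:4][CH2:7]1`. The step drawn here, read from left to right, is a 1,3-dipolar cycloaddition of an azide to an alkene.

The azide is trimethylsilyl azide. N6 carries the silicon with its three methyl groups, N6 is bonded to N8, and N8 is bonded to N4, which is the bare terminal nitrogen. As drawn, N8 has the formal plus charge and N4 the formal minus charge. The alkene is vinyl acetate. C1 carries one hydrogen and the oxygen of the acetate group, and C7 is a plain methylene end with two hydrogens. No bond within the acetate group changes, and none at the silicon.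

Each alkene carbon has a nitrogen partner in this drawing: the silylated nitrogen N6 meets the acetate-bearing carbon C1, and the bare nitrogen N4 meets the methylene carbon C7. Two bonds form in the same step, N6-C1 and N4-C7. N6-N8 drops to a single bond, and C1-C7 drops to a single bond as well. N8-N4 is drawn as a double bond on both sides of the arrow. The formal charges of the azide are gone from the drawn product.

What is new in the product is a ring made of C1, N6, N8, N4 and C7. C1 now bears the acetate oxygen, one hydrogen, N6 and C7, and it is a stereocentre in the drawing. N6 bears the silicon, and C7 is a ring methylene bonded to N4.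

Geometries from B3LYP-D3(BJ)/def2-SVP; on them electronic energies in the gas phase, barriers from the separated molecules. The barrier of this step: 13.9 kcal/mol at B3LYP-D3(BJ)/def2-SVP; 19.2 kcal/mol at B3LYP-D3(BJ)/def2-TZVP; the move, +5.3 kcal/mol. The class's own record, 443 steps computed alike: a median move of +4.2 kcal/mol, eight of ten from +3.4 kcal/mol to +5.3 kcal/mol: this step lies at the upper edge of that span. Add the class's median to a barrier at B3LYP-D3(BJ)/def2-SVP: in eight of ten or more of these steps the sum lay within 1.1 kcal/mol of the barrier at B3LYP-D3(BJ)/def2-TZVP; on a next step of the class allow for as much. This step's own sum, 18.1 kcal/mol, misses its barrier at B3LYP-D3(BJ)/def2-TZVP by 1.1 kcal/mol: within the allowance.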